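The question is which bonds each of the two ways of adding the dipole `[CH:8]#[N+:7][S-:6]` to the imine `C[C:2](C)=[N:1]CC#N` makes, and what the calculation finds for their transition states and barriers.

Start with the groups on the reacting atoms. The dipole is a chain of three atoms: C8 carries one hydrogen and a triple bond to N7, N7 carries the formal positive charge, and S6 at the other end carries the formal negative charge and has no substituent of its own. In the imine, C2 carries two methyl groups and a double bond to N1, and N1 carries a cyanomethyl substituent. The cyano group stands unchanged in both products. Of the four ends that must join, C8, S6, C2 and N1, C8 alone bears a hydrogen.

Each end of the dipole has to join one end of the imine, and this pairing can be made in two ways. In one pairing, drawn as `[CH:8]#[N+:7][S-:6].C[C:2](C)=[N:1]CC#N>>C[C:2]1(C)[CH:8]=[N:7][S:6][N:1]1CC#N`, C8-C2 forms and S6-N1 forms, to give `CC1(C)C=NSN1CC#N`. The carbon to dipole carbon path: this way round is one of two ways in which these two partners could add; calculation alone does not settle which way such partners take in an experiment. In the other pairing, drawn as `[CH:8]#[N+:7][S-:6].C[C:2](C)=[N:1]CC#N>>C[C:2]1(C)[S:6][N:7]=[CH:8][N:1]1CC#N`, C8-N1 forms and S6-C2 forms, to give `CC1(C)SN=CN1CC#N`; this is the carbon to dipole sulfur path.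

Each product is drawn with a five-membered ring. On both paths the triple bond C8-N7 is drawn double in the product, and C2-N1 drops to a single bond. The paths differ in the neighbours around the ring: C2, with its two methyl groups, is bonded to C8 in the one product and to S6 in the other, while N1, with its cyanomethyl substituent, is bonded to S6 in the one and to C8 in the other.

Three questions are open. How far have the two forming bonds of each path come at its transition state? How high is each barrier? And what about the transition states goes along with the barrier?

Throughout, by bond order is meant the Wiberg bond order in the IAO basis, at B3LYP-D3(BJ)/def2-SVP. Take the carbon to dipole carbon path: C8-C2 has made 40% of its change in bond order at the transition state of the carbon to dipole carbon path, and S6-N1 has made 30% of its change in bond order. The two forming bonds have made 35% of their change in bond order on average. Now the carbon to dipole sulfur path, with its other pairing of atoms: C8-N1 has made 29% of its change in bond order at the transition state of the carbon to dipole sulfur path, and S6-C2 has made 17% of its change in bond order. The two forming bonds have made 23% of their change in bond order on average. As for the place of these saddle points along the paths, the transition state is early in both paths.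

Next come the energies. Read every energy as electronic energy at ωB97M-V/def2-TZVP on geometries from B3LYP-D3(BJ)/def2-SVP in the gas phase unless the sentence names something else, and every barrier as measured from the separated molecules. As for the two barriers, going from the carbon to dipole sulfur path to the carbon to dipole carbon path raises the barrier in electronic energy above the separated molecules at ωB97M-V/def2-TZVP//B3LYP-D3(BJ)/def2-SVP in the gas phase by 11.1 kcal/mol, from 6.7 kcal/mol to 17.8 kcal/mol. On this comparison, the carbon to dipole sulfur path is favoured over the carbon to dipole carbon path, of the paths computed. For the same two transition states, the barrier in electronic energy above the separated molecules at B3LYP-D3(BJ)/def2-SVP in the gas phase on the carbon to dipole sulfur path, 0.9 kcal/mol, is lower than that on the carbon to dipole carbon path, 11.4 kcal/mol. And the products? The reaction energy in electronic energy between the separate, relaxed molecules of the two sides at ωB97M-V/def2-TZVP//B3LYP-D3(BJ)/def2-SVP in the gas phase on the carbon to dipole sulfur path, -46.9 kcal/mol, is lower than that on the carbon to dipole carbon path, -36.0 kcal/mol.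

Now return to the transition states and set the two paths side by side. On synchronicity, the synchronicity at the transition state of the carbon to dipole sulfur path, 0.75, is smaller than that at the transition state of the carbon to dipole carbon path, 0.86. On how far the forming bonds have come, the mean share of their change in bond order that the two forming bonds have made at the transition state of the carbon to dipole carbon path, 35%, is larger than that at the transition state of the carbon to dipole sulfur path, 23%.

Does the mean share of bond change at the transition state go along with the barrier here?

In this pair the lower barrier in electronic energy above the separated molecules at ωB97M-V/def2-TZVP//B3LYP-D3(BJ)/def2-SVP in the gas phase goes with the smaller mean share of their change in bond order that the two forming bonds have made at the transition state.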